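A: The two ethers as drawn are `[CH3:2][CH2:4][O:3][CH2:6]C1CC1` and `[CH3:2][CH2:4][O:3][CH2:6]CO`. Both carry an ethyl group on O3, with C4 bonded to O3 and C2 at the methyl end. On the other side of O3 stands C6, which bears H6 and the group that varies: a cyclopropyl ring in one ether, a hydroxymethyl group in the other.

B: Where does that group stand relative to the reacting atoms?

A: Directly on C6, an atom that gives up H6. C2-H2, C4-O3 and C6-H6 break, H2-H6 forms, and C2-C4 and O3-C6 rise to double bonds. The reacting atoms form a ring of six atoms at the transition state.

B: And what was forecast from the structures alone?

A: The forecaster reasoned that C6 would be electron-poor at the transition state. It expected the cyclopropyl ring to donate through its bent bonds and to conjugate with the forming carbonyl. It expected the oxygen of the hydroxymethyl group to withdraw density inductively. The forecaster thought the hydroxyl could also hold O3 in a low-energy reactant conformation. The forecaster expected the cyclopropyl member to have the lower barrier, and it guessed how wide the gap would be.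

B: Then we need the energies. Unless something else is named, an energy here is an electronic energy at ωB97M-V/def2-TZVP on geometries from B3LYP-D3(BJ)/def2-SVP in the gas phase, and a barrier is counted from the minimum at the reactant end of the path.

A: On the direction of the effect: the blind forecast that the cyclopropyl member would have the lower barrier holds: the barrier in electronic energy above the minimum at the reactant end of the path at ωB97M-V/def2-TZVP//B3LYP-D3(BJ)/def2-SVP in the gas phase for the hydroxymethyl member, 80.7 kcal/mol, is higher than that for the cyclopropyl member, 78.9 kcal/mol. The blind forecast of 2.5 kcal/mol for the gap by which the cyclopropyl member would lie below the other, both barriers taken in electronic energy above the minimum at the reactant end of the path at ωB97M-V/def2-TZVP//B3LYP-D3(BJ)/def2-SVP in the gas phase, came out 0.7 kcal/mol too large, which counts as a hit.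

B: Put plainly across the pair?

A: Going from the hydroxymethyl group to the cyclopropyl group on C6, the barrier in electronic energy above the minimum at the reactant end of the path at ωB97M-V/def2-TZVP//B3LYP-D3(BJ)/def2-SVP in the gas phase of the cyclopropyl member lies 1.8 kcal/mol below that of the hydroxymethyl member.

B: Now the transition states. The group stands on C6, so take C6-H6, then the other bonds of the ring. What do they look like in each member?

A: The bond orders are of Wiberg's kind, in the IAO basis and the charges are IAO charges, at B3LYP-D3(BJ)/def2-SVP. The two members are about the same in the share of its change in bond order that H2-H6 has made, the share of its change in bond order that C2-H2 has made, the share of its change in bond order that C4-O3 has made, the share of its change in bond order that C6-H6 has made, the charge on H2, the charge on C2, the charge on C4, the charge on O3, the charge on C6 and the charge on H6, all at the transition state.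

B: And among the bonds of one member?

A: C2-H2 and C6-H6 are about equally far along at the transition state of the hydroxymethyl member. Turning to the ether oxygen, at the transition state of the hydroxymethyl member, C4-O3 is further along than H2-H6.

B: Where does each path end?

A: The reaction energy in electronic energy between the minima at the two ends of the path at ωB97M-V/def2-TZVP//B3LYP-D3(BJ)/def2-SVP in the gas phase for the hydroxymethyl member, 40.1 kcal/mol, is higher than that for the cyclopropyl member, 36.9 kcal/mol.

B: How high are the barriers on the method behind the geometries?

A: The cyclopropyl member comes to a barrier for the cyclopropyl member of 71.9 kcal/mol in electronic energy above the minimum at the reactant end of the path at B3LYP-D3(BJ)/def2-SVP in the gas phase. The hydroxymethyl member has a barrier for the hydroxymethyl member of 74.6 kcal/mol in electronic energy above the minimum at the reactant end of the path at B3LYP-D3(BJ)/def2-SVP in the gas phase.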